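`CC[O:9][C@:6]1(CN(C)C(C)=O)[N:5]=[N:4]1`

Look at the reactant with me. It holds a three-membered ring made of one carbon and two nitrogens. C6 is that ring carbon, and N5 and N4 are the other two ring atoms, joined to each other by a double bond. What else sits on C6? The ethoxy group, attached through O9, and a methylene group. That methylene leads on to an amide nitrogen, which carries a methyl group and an acetyl group.

Here is the step as drawn: `CC[O:9][C@:6]1(CN(C)C(C)=O)[N:5]=[N:4]1>>CC[O:9][C:6]CN(C)C(C)=O.[N:5]#[N:4]`.

The step drawn here, read from left to right, is a loss of dinitrogen from a diazirine to a carbene.

Two bonds must break, C6-N5 and C6-N4, and N5 and N4 leave as a separate molecule. C6 stays bonded to O9 and to the methylene carbon.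

Now for the questions. How high is the saddle point on this path? Does that figure stay put when you change the kind of energy? From where do you count it? And where does the step end?

You need a convention before you can quote any energy. For a start, unless something else is named, an energy here is an electronic energy at ωB97M-V/def2-TZVP on geometries from B3LYP-D3(BJ)/def2-SVP in the gas phase, and a barrier is counted from the reactant at its lowest located minimum. On that footing, the calculation gives a barrier above the reactant at its lowest located minimum, in electronic energy at ωB97M-V/def2-TZVP//B3LYP-D3(BJ)/def2-SVP in the gas phase that comes to 29.1 kcal/mol.

What comes beside the bare electronic energy? Zero-point energy is the vibrational energy that a molecule keeps even at absolute zero. With that term in place, you reach a barrier above the reactant at its lowest located minimum, in electronic energy with zero-point energy at ωB97M-V/def2-TZVP//B3LYP-D3(BJ)/def2-SVP in the gas phase that comes to 27.2 kcal/mol.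

And with thermal terms? Enthalpy brings you to a barrier above the reactant at its lowest located minimum, in enthalpy at ωB97M-V/def2-TZVP//B3LYP-D3(BJ)/def2-SVP in the gas phase that comes to 27.4 kcal/mol. Free energy gives you a barrier above the reactant at its lowest located minimum, in free energy (harmonic, 1 atm) at ωB97M-V/def2-TZVP//B3LYP-D3(BJ)/def2-SVP in the gas phase that comes to 27.3 kcal/mol. Change the standard state and you read a barrier above the reactant at its lowest located minimum, in free energy (harmonic, 1 M) at ωB97M-V/def2-TZVP//B3LYP-D3(BJ)/def2-SVP in the gas phase that comes to 27.3 kcal/mol.

The low modes are the next choice. Treat them by Grimme's scheme and you have a barrier above the reactant at its lowest located minimum, in free energy (low modes after Grimme, 1 atm) at ωB97M-V/def2-TZVP//B3LYP-D3(BJ)/def2-SVP in the gas phase that comes to 27.0 kcal/mol. Take the other standard state again and you have a barrier above the reactant at its lowest located minimum, in free energy (low modes after Grimme, 1 M) at ωB97M-V/def2-TZVP//B3LYP-D3(BJ)/def2-SVP in the gas phase that comes to 27.0 kcal/mol.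

Now, from where do you count? So far, every figure has started from the reactant at its lowest located minimum. The minimum at the reactant end of the path is a starting point of its own, and from there the calculation finds a barrier above the minimum at the reactant end of the path, in electronic energy at ωB97M-V/def2-TZVP//B3LYP-D3(BJ)/def2-SVP in the gas phase that comes to 29.1 kcal/mol.

Where does the step lead? The calculation reports a 3.3 kcal/mol reaction energy between the minima at the two ends of the path, in electronic energy at B3LYP-D3(BJ)/def2-SVP in the gas phase. The step ends with a -2.0 kcal/mol reaction energy between the minima at the two ends of the path, in electronic energy at ωB97M-V/def2-TZVP//B3LYP-D3(BJ)/def2-SVP in the gas phase.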